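`C[C@@H:9](c1ccc([N+](=O)[O-])cc1)[CH2:4][O:8][CH:6]=[O:3]>>C[C:9](c1ccc([N+](=O)[O-])cc1)=[CH2:4].[O:8]=[CH:6][OH:3]`

`CC(C)[C@@H:9](C)[CH2:4][O:8][CH:6]=[O:3]>>CC(C)[C:9](C)=[CH2:4].[O:8]=[CH:6][OH:3]`

Read from left to right, both reactions drawn here are of one class: each is an ester pyrolysis (syn elimination of an acid from a carboxylic or carbonic ester).

The single change between the two structures is the group on C9: the 4-nitrophenyl member carries a 4-nitrophenyl ring there, and the isopropyl member carries an isopropyl group in that position. Each reactant is a formate ester of a primary alcohol. Its chain runs from the formyl carbon C6 through the ester oxygen O8 to the methylene carbon C4 and on to C9, and C6 also bears the carbonyl oxygen O3. Apart from the varied group, C9 holds a methyl group, the hydrogen H9 and C4, and it is a stereocentre in both reactants. The bond changes are the same in both members: H9-O3 forms, H9-C9 breaks and C4-O8 breaks. C9-C4 rises to a double bond, O8-C6 rises to a double bond, and C6-O3 drops to a single bond. The varied group sits directly on a reacting atom, the carbon that gives up its hydrogen. In the 4-nitrophenyl member, the nitro group stands further off, on the ring carbon opposite the one bonded to C9. Each reaction gives formic acid, in which O8 is the carbonyl oxygen and O3 carries the former H9. The other product is an alkene with C4 as its methylene end and C9 as its inner carbon, which keeps the methyl group and the varied group.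

The numbers compared are barriers at B3LYP-D3(BJ)/def2-SVP in the gas phase; both kinds of energy rest on the geometries computed at B3LYP-D3(BJ)/def2-SVP, and the harmonic frequencies are computed there too; the two barriers have the same kind of zero: the reactant at its lowest located minimum; gaps of 1.0 kcal/mol or less are left uncalled; for the free energies every molecule counts as an ideal gas at 1 atm and 298.15 K.

The barriers in electronic energy are 45.9 kcal/mol for the 4-nitrophenyl member and 49.1 kcal/mol for the isopropyl member; between the two lies a gap of 3.2 kcal/mol, the 4-nitrophenyl member being the lower.

The 4-nitrophenyl member's barrier stands at 42.1 kcal/mol and the isopropyl member's at 43.8 kcal/mol in free energy; the 4-nitrophenyl member's is the lower by 1.7 kcal/mol.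

Between electronic energy and free energy the two barriers move by -3.8 kcal/mol (the 4-nitrophenyl member) and -5.3 kcal/mol (the isopropyl member); the gap, the isopropyl member's barrier less the 4-nitrophenyl member's, goes from +3.2 kcal/mol to +1.7 kcal/mol: a move of 1.5 kcal/mol.

Over 195 counted pairs, made of 216 reactions of this class, barriers move by 4.7 kcal/mol in the median, gaps by 0.5 kcal/mol, each taken without its sign; in eight of ten pairs the gap moves by 1.1 kcal/mol at most; counted over the 136 pairs whose gap is called in electronic energy: the same order in free energy in 125, the other order in none, too close to call in 11; this pair is among those counted.

If a further pair of this class is in question, the estimate of the gap in free energy is the gap in electronic energy, to within 1.1 kcal/mol in eight cases of ten; a barrier by itself moves by 4.7 kcal/mol in the median, at least twice as far as a gap (0.5 kcal/mol); these numbers leave aside how near the harmonic treatment comes to the truth.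

Worked on this pair: a move of 1.5 kcal/mol, beyond the allowance of 1.1 kcal/mol; and the order stands: the lower barrier is the 4-nitrophenyl member's in electronic energy and in free energy.

How often such an estimate holds was counted on some computed cases of the class; for further cases it may hold less often.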